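`COC(=O)[N-:5]/[N+:6](C)=[N:4]/C.C[Se][CH:2]=[CH2:7]>>COC(=O)[N:5]1[N:6](C)[N:4](C)[C@@H:2]([Se]C)[CH2:7]1`

`C/[N:4]=[N+:6](\C)[N-:5]C(=O)C(F)(F)F.C[Se][CH:2]=[CH2:7]>>C[Se][C@@H:2]1[N:4](C)[N:6](C)[N:5](C(=O)C(F)(F)F)[CH2:7]1`

Each of the two reactions drawn here, read from left to right, is a 1,3-dipolar cycloaddition of an azimine to an alkene.

Both reactions share one alkene and one dipole skeleton. The alkene is methyl vinyl selenide: C2 carries the methylseleno group and a hydrogen, and C7 is its methylene end. The azimine is a chain of three nitrogens, N4, N6 and N5, with N6 in the middle. N4 and N6 each carry a methyl group; N6 bears the formal positive charge, N5 bears the formal negative charge, and N4-N6 is drawn as a double bond.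

In the methoxycarbonyl member and in the trifluoroacetyl member alike, two bonds form: N4-C2 and N5-C7. N4 is joined to the carbon that bears selenium, and N5 to the methylene end. N4-N6 drops to a single bond, and so does C2-C7. No bond breaks in the drawing, and the product carries no formal charges.

The one group that is changed sits on N5, an atom that gains a bond, and so stands directly on a reacting atom. In the methoxycarbonyl member N5 carries a carbonyl carbon with a methoxy group on it; in the trifluoroacetyl member it carries a carbonyl carbon with a trifluoromethyl group on it.

Each product is a saturated ring of five atoms, running N5, N6, N4, C2, C7. The member's group stays on N5, and methyl groups stay on N6 and N4. C2 retains the methylseleno group and is a stereocentre.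

Which barrier is the lower is said only for gaps over 1.0 kcal/mol; the two barriers have one kind of zero: the separated molecules; electronic energy and the gas phase hold for every barrier here; no structure is optimised anew for either level: the geometries are those of B3LYP-D3(BJ)/def2-SVP.

The methoxycarbonyl member's barrier stands at 4.7 kcal/mol and the trifluoroacetyl member's at 3.0 kcal/mol at B3LYP-D3(BJ)/def2-SVP; the gap is 1.7 kcal/mol, and the lower barrier is the trifluoroacetyl member's.

At B3LYP-D3(BJ)/def2-TZVP the calculation gives 10.5 kcal/mol for the methoxycarbonyl member and 10.2 kcal/mol for the trifluoroacetyl member; at 0.3 kcal/mol apart the two are too close to call.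

The barriers move by +5.8 kcal/mol for the methoxycarbonyl member and by +7.2 kcal/mol for the trifluoroacetyl member between B3LYP-D3(BJ)/def2-SVP and B3LYP-D3(BJ)/def2-TZVP; with its sign, as the trifluoroacetyl member's barrier less the methoxycarbonyl member's, the gap reads -1.7 kcal/mol and then -0.3 kcal/mol: a move of 1.4 kcal/mol.

Across 189 counted pairs of 162 reactions in this class, by size, the median move is 6.3 kcal/mol for a barrier and 0.7 kcal/mol for a gap, and eight gaps of ten move by 1.3 kcal/mol or less; where the gap is called at B3LYP-D3(BJ)/def2-SVP, in 117 pairs, the order holds at B3LYP-D3(BJ)/def2-TZVP in 86, turns in none and is too close to call in 31; this pair is among those counted.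

For a further pair of this class, carry the gap over from B3LYP-D3(BJ)/def2-SVP to B3LYP-D3(BJ)/def2-TZVP unchanged and allow 1.3 kcal/mol, which covers eight cases of ten; the barriers themselves move at least twice as far: 6.3 kcal/mol in the median against 0.7 kcal/mol; what is counted is how the change of level carries through a pair, not the error of either level.

This pair's own move of the gap, 1.4 kcal/mol, lies beyond the 1.3 kcal/mol of eight in ten; the trifluoroacetyl member has the lower barrier at B3LYP-D3(BJ)/def2-SVP; at B3LYP-D3(BJ)/def2-TZVP the two are too close to call.

How often such an estimate holds was counted on some computed cases of the class; for further cases it may hold less often.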